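A: Both sides of this step carry the same bonds: the benzoxazole with its tert-butyl group, the seven-membered ring with two nitrogens, and the oxane ring. Only the arrangement of these parts in space differs. Here is the molecule: `c12c(nc(N3C[CH2:1][N:2]([C:7](=[O:6])[CH:4]4[CH2:3]COCC4)[CH2:5]CC3)o2)cc(C(C)(C)C)cc1`.

B: Where do you look first?

A: At the carbonyl group that joins two of those rings. What happens here is a turn about the bond from carbon to nitrogen in a tertiary amide. C7 carries O6 and C4, and N2 carries C5 and C1, both members of the seven-membered ring. Across that ring sits the other nitrogen, which bears the benzoxazole at the carbon between its oxygen and its nitrogen.

B: C5 heads the trimethylene chain between the two nitrogens, and C1 heads the ethylene chain. The flanks of N2 differ, then, and each end of the turn is its own form. C4 lies across the oxane from the ring oxygen, with C3 as one of its two ring neighbours. Which flank faces O6 at each end? Does N2 fold on the way up? Does C7-N2 stretch? Does the oxane stay still? How high is the climb?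

A: The source of both geometries and energies is a neural network potential, OrbMol v2. Take the flanks first. In the starting form C5 stands on the side of O6, and in the final form C1 does. The torsion angle O6-C7-N2-C5 moves from about 10° through 74° at the top of the barrier to about -175°. The torsion O6-C7-N2-C1 reads -53° at the top of the barrier, against about 180° in the starting form and about -5° in the final form.

B: What do those flanks do midway?

A: At the top of the barrier C5 and C1 straddle the carbonyl plane and lean toward O6. The total of the bond angles around N2 goes from 359° in the starting form to about 335° at the top of the barrier and to 359° in the final form. At the top of the barrier C7-N2 is 1.44 Å; it is 1.37 Å in the starting form and 1.37 Å in the final form. C7-C4 is 1.52 Å in the starting form, 1.51 Å at the top of the barrier and 1.52 Å in the final form.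

B: And the oxane, on its side of the carbonyl carbon?

A: A turn about C7-C4 comes with the motion. The torsion angle N2-C7-C4-C3 moves from about -80° through 174° at the top of the barrier to about 65°.

B: Then the energies remain. OrbMol v2 was fitted to ωB97M-V in def2-TZVPD. Read them out for me, from the first form onward.

A: Values are gas-phase electronic energy, measured from the starting minimum. The amide makes a climb of 17.1 kcal/mol to the saddle point. One starting conformer stands behind the barrier. Counted from the start, the final form is 6.0 kcal/mol higher. From there the final form faces 11.1 kcal/mol for the reverse step. Just one of the two ways over the top was followed.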